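Student: How do I work out what happens when these two amidine-type molecules swap their amino groups, and how high the barrier is?

Here is the problem in full. Take the reaction `[H]/N=[C:7](\C)[NH2:5].[H]/N=[C:1](\N)[N:8](C)C>>[H]/N=[C:7](\C)[N:8](C)C.N=[C:1](N)[NH2:5]`. How high is the barrier, and what is the reaction energy? The RGD1 data set reports no path followed from this saddle point at a DFT level; it assigned the saddle point to this reaction with a trained classifier. The saddle point and the energies are the set's: electronic energies at B3LYP-D3/TZVP in the gas phase, each side as the set optimised it, each molecule on its own. Ours, at B3LYP-D3(BJ)/def2-SVP on the set's geometries, are the bond orders (Wiberg, IAO basis) and the IAO charges.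

Read the structures. In the reactants, C7 carries a methyl group, an imine nitrogen and the amino nitrogen N5. C1 carries an imine nitrogen, an amino group and the dimethylamino nitrogen N8. In the products, N8 sits on C7 and N5 sits on C1. Two bonds form, N8-C7 and C1-N5. Two bonds break, C7-N5 and N8-C1. No hydrogen changes its place.

What kind of transition state does this give? The reacting atoms C7, N5, C1 and N8 form a ring of four atoms.

How do the four distances in that ring stand? The optimised saddle point has N8-C7 at 1.91 Å and C1-N5 at 1.58 Å and C7-N5 at 1.51 Å and N8-C1 at 1.89 Å at the transition state.

How far have the bonds changed, taken as a group? In bond orders, on average the four forming and breaking bonds stand at 47% of their change in bond order, and this is a central transition state.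

How high is the climb? The calculation finds a 64.4 kcal/mol barrier above the separate reactants.

What does the exchange return? The computed result is a reaction energy that comes to -0.2 kcal/mol.

And the way back? It meets a 64.5 kcal/mol reverse barrier above the separate products.

In short: a barrier of 64.4 kcal/mol above the separate reactants at B3LYP-D3/TZVP; a reaction energy of -0.2 kcal/mol at B3LYP-D3/TZVP.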